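Question: what barrier does the step `c1ccc([CH:7]=[N+:9]=[N-:1])cc1.C[C:5](C)=[S:4]>>C[C:5]1(C)[N:1]=[N:9][C@H:7](c2ccccc2)[S:4]1` have, and what margin belongs to a further step of its class? The ring of atoms in which the bonds change is the one the reacting atoms form at the saddle point: five atoms, running C7, N9, N1, C5, S4. As drawn, from left to right, this step is a 1,3-dipolar cycloaddition of a diazo compound to a thiocarbonyl group. The diazo compound has a phenyl ring and one hydrogen on C7. C7 is doubly bonded to N9, and N9 is doubly bonded to the terminal N1; as drawn, N9 carries a formal positive charge and N1 a formal negative charge. The thiocarbonyl partner has two methyl groups on C5, and C5 is doubly bonded to S4. Two bonds form in this step: C7-S4 joins the diazo carbon to the sulfur, and N1-C5 joins the terminal nitrogen to the thiocarbonyl carbon. C7-N9 drops to a single bond, and S4-C5 drops to a single bond. New in the product is a ring with no formal charges: C5 now bears S4 and N1 beside its two methyl groups, and C7, now a stereocentre, bears S4 and N9 beside its phenyl ring and hydrogen. One level throughout, B3LYP-D3(BJ)/def2-SVP, geometries and harmonic frequencies included; 298.15 K, ideal gases at 1 atm each; in this class two molecules meet at the saddle point; each barrier is taken from the separated molecules. The Gibbs free energy of activation is the electronic barrier plus the changes in zero-point energy and thermal enthalpy, plus the entropy term, which is minus the temperature times the change in entropy. This step has an electronic barrier of 2.6 kcal/mol; in free energy it stands at 16.5 kcal/mol: a correction of +13.9 kcal/mol. Two molecules become one unit at the saddle point, so free motion turns into vibration: the entropy term alone comes to +13.1 kcal/mol. +14.4 kcal/mol is the median correction over 44 of the class's steps, and +13.7 kcal/mol to +14.9 kcal/mol holds four in five of them; the step told here lies inside that range. With 14.4 kcal/mol added, the electronic barrier met the barrier in free energy within 0.7 kcal/mol in at least four of five counted steps; the same serves for a further step of the class. Here: 2.6 kcal/mol plus 14.4 kcal/mol makes 17.0 kcal/mol, against 16.5 kcal/mol computed: 0.5 kcal/mol apart, inside the margin.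

How often such an estimate holds was counted on some computed cases of the class; for further cases it may hold less often.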